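Look at what sits on the reacting atoms in `N#[C:1][CH:8](N)[NH:9][N:3]=O>>[H]/[N:9]=[CH:8]/N.N#[C:1][N:3]=O`: C8 carries an amino group, one hydrogen and the cyano group, whose carbon is C1, and its neighbour N9 carries one hydrogen and the nitroso group, whose nitrogen is N3. A carbon-nitrogen bond forms, a carbon-carbon bond breaks, a nitrogen-nitrogen bond breaks and a carbon-nitrogen single bond becomes a double bond: this pattern the step shares with the other members of its class, steps that start from one molecule, all from a public data set, all recomputed at one level. The sorting looks at the changing bonds and at which of them share an atom, at nothing beyond in the molecule; the members hold up to 9 non-hydrogen atoms.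

Note to self: the starting molecule `N#[C:1][CH:8](N)[NH:9][N:3]=O` is one open chain of seven non-hydrogen atoms, with C8 as its branch point, no ring and no formal charge. Two bonds break here. C8-C1 breaks, which parts the cyano group from C8. N9-N3 breaks, which parts the nitroso group from N9. One new bond forms: N3-C1, between the cyano carbon and the nitroso nitrogen. C8-N9 rises to a double bond. At the saddle point the reacting atoms C1, C8, N9 and N3 form a ring of four atoms. The chain ends up as two neutral molecules. What is new in `[H]/[N:9]=[CH:8]/N` is the double bond between C8 and N9, with C8 now bearing the amino group and one hydrogen, and N9 one hydrogen. What is new in `N#[C:1][N:3]=O` is the link N3-C1, with C1 now bearing N3 and its triply bonded nitrogen, and N3 bearing C1 and its oxygen.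

B3LYP-D3(BJ)/def2-SVP, gas phase, for energies, geometries and harmonic frequencies alike; in this class one molecule passes through the saddle point, and both barriers count from the minimum at the reactant end of the path. The zero-point energy is the vibrational energy left at absolute zero; the saddle point's share less the starting point's is added to the electronic barrier. For this step the calculation gives 48.5 kcal/mol in electronic energy and 46.1 kcal/mol with zero-point energy: its correction is -2.4 kcal/mol. Over 55 counted steps of the class: a median correction of -3.0 kcal/mol, -3.9 kcal/mol to -1.9 kcal/mol for four in five; this step's correction lies inside that range. Taking 3.0 kcal/mol off the electronic barrier of each of these steps gave the one with zero-point energy to within 1.1 kcal/mol in at least four cases in five: the margin to keep. Checked on this step itself: 45.5 kcal/mol from the rule, 46.1 kcal/mol from the calculation, a distance of 0.6 kcal/mol, inside the margin.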